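The ring of atoms in which the bonds change can be read off the vinyl member: `C=C[C:7]#[N+:5][O-:9].FC(F)(F)Oc1cccc([CH:8]=[O:2])c1>>C=C[C:7]1=[N:5][O:9][C@H:8](c2cccc(OC(F)(F)F)c2)[O:2]1`. Five atoms make it up at the transition state: C7, N5 and O9 of the three-atom chain, and C8 and O2 of the carbonyl group. Two bonds form in the same step, C7-O2 and O9-C8.

What has been changed? The hydrogen member is drawn as `[CH:7]#[N+:5][O-:9].FC(F)(F)Oc1cccc([CH:8]=[O:2])c1>>FC(F)(F)Oc1cccc([C@@H:8]2[O:9][N:5]=[CH:7][O:2]2)c1`. The carbonyl partner is identical in both members. The one difference is the group on C7: vinyl in one member, hydrogen in the other. C7 is an atom that takes on a new bond, C7-O2, and the varied group stands directly on it.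

What does this one group do to the barrier, and what does it do to the bonds and charges at the transition state? The barrier comes before the rest. The level is ωB97M-V/def2-TZVP//B3LYP-D3(BJ)/def2-SVP in the gas phase, the energies are given in electronic energy and a barrier is counted from the complex of the two partners, unless something else is named. Going from the hydrogen member to the vinyl member lowers the barrier in electronic energy above the complex of the two partners at ωB97M-V/def2-TZVP//B3LYP-D3(BJ)/def2-SVP in the gas phase by 3.0 kcal/mol, from 21.0 kcal/mol to 18.0 kcal/mol.

Where on the path do the two transition states stand? Charges are IAO charges and bond orders are Wiberg bond orders in the IAO basis, at B3LYP-D3(BJ)/def2-SVP. In the calculation, the transition state is early in both members.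

How far has each new bond come? The varied group stands on C7. The bond to ask about is C7-O2, which closes on that atom, and then O9-C8, the new bond at the other end of the three-atom chain. The two members are about the same in the share of its change in bond order that C7-O2 has made, the share of its change in bond order that O9-C8 has made, the charge on O9 and the charge on C8, all at the transition state. Setting the two new bonds of one member side by side, at the transition state of the vinyl member, C7-O2 and O9-C8 are about equally far along.

What charge sits on C7, the atom that carries the group? The charge on C7 at the transition state of the vinyl member, 0.18 e, is more positive than that at the transition state of the hydrogen member, 0.00 e.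

And what of O2, the atom across the new bond from C7? The two transition states put -0.42 e on O2 at the transition state of the vinyl member beside -0.40 e on O2 at the transition state of the hydrogen member.

Where does the step end in each member? Both end in the closed ring, and the reaction energy in electronic energy between the minima at the two ends of the path at ωB97M-V/def2-TZVP//B3LYP-D3(BJ)/def2-SVP in the gas phase for the hydrogen member, -29.7 kcal/mol, is higher than that for the vinyl member, -30.8 kcal/mol.

How do the two barriers come out at the level of the geometries? The hydrogen member has a 20.4 kcal/mol barrier in electronic energy above the complex of the two partners at B3LYP-D3(BJ)/def2-SVP in the gas phase for the hydrogen member. The vinyl member has an 18.2 kcal/mol barrier in electronic energy above the complex of the two partners at B3LYP-D3(BJ)/def2-SVP in the gas phase for the vinyl member.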